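Here is the drawing: `c1cc2[nH]ncc2cc1N[C@H]1CCC[N:2](C1)Cc1ccco1.C[CH2:5][Br:8]>>C[CH2:5][N@+:2]1(Cc2ccco2)CCC[C@H](Nc2ccc3[nH]ncc3c2)C1.[Br-:8]`.

The forecaster thought of charge at once. It reasoned that two neutral partners would become a separated ion pair. It expected only attraction within the pair and polarization of the substrate to help with that charge. It reasoned that this would push the barrier up.

The step is a halide displacement at carbon by a tertiary amine.

I read the drawing for myself. N2 stands in a six-membered ring and carries a furanylmethyl arm. C5 is the methylene carbon of the bromoethane, and Br8 sits on it. The N2-C5 bond forms. The C5-Br8 bond breaks. In the product, N2 carries a formal positive charge and Br8 is a bromide anion.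

Back to the forecaster. It pictured the lone pair on N2 attacking C5 from the back, with bromide leaving from the opposite side. It argued that the three carbon substituents on N2 would raise the barrier. It expected the methyl group on C5 to obstruct the backside approach. It thought the good leaving group would offset part of this. It expected only a small net gain from contacts with the developing bromide. It expected C5-Br8 to be strongly stretched at the transition state. It thought the substituents around N2 would keep N2-C5 somewhat long. It expected N2-C5 to be clearly the shorter of the two bonds.

Now the calculation. Behind both energies and geometries stands OrbMol v2, which is a neural network potential. Gas-phase electronic energy is meant, counted from the partners' complex, unless said otherwise.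

I ask how high. The climb comes out as a 29.3 kcal/mol barrier. The blind guess of 25.0 kcal/mol for the barrier was 4.3 kcal/mol too low. The path started from one starting conformer.

I commit to that number and look at the partners. GFN2-xTB supplied both the charges and the Wiberg bond orders. What does each partner do with charge? The substrate has given up charge at the saddle point, and the bromoethane has taken up charge at the saddle point.

The bond that breaks comes up now. I read a C5-Br8 distance of 1.96 Å at the path's start. Next comes a C5-Br8 bond order of 0.53 in the transition structure. Beside it stands a C5-Br8 distance of 2.53 Å in the transition structure. The forecast of 2.50 Å for C5-Br8 proved 0.03 Å too short.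

The new bond comes next, and I read an N2-C5 distance of 1.52 Å at the path's end. Then I note an N2-C5 bond order of 0.34 at the saddle point. Beside it stands an N2-C5 distance of 2.00 Å at the saddle. The forecast of 2.10 Å for N2-C5 proved 0.10 Å too long. The potential imitates ωB97M-V with def2-TZVPD.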